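Start at the reactant end of the path, with the drawing in front of you: `C/[N+:8]([CH2-:9])=[CH:6]/[C:5](C)=O.COC[C:3]#[CH:1]>>COC[C:3]1=[CH:1][C@@H:6]([C:5](C)=O)[N:8](C)[CH2:9]1`. The step drawn here, read from left to right, is a 1,3-dipolar cycloaddition of an azomethine ylide to an alkyne.

Read the left side the way you read any starting material. In the ylide partner, N8 carries a methyl group and a formal plus charge. It is bonded to C9, a methylene end with a formal minus charge, and to C6, a carbon with one hydrogen that also holds the acetyl group through C5. In the alkyne partner, C1 is the end carbon and keeps its hydrogen. C3 is the inner carbon and carries the methoxymethyl group.

Now the right side. The product is drawn with a five-membered ring that holds one nitrogen and one carbon-carbon double bond, and the formal charges are gone. The acetyl group and the methoxymethyl group appear unchanged on the ring.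

Two bonds form: C6-C1 and C9-C3. C1-C3 drops to a double bond, and C6-N8 drops to a single bond. The methylene end C9 joins the substituted carbon C3, and C6, with its acetyl group, joins the hydrogen-bearing C1.

What I want from the calculation is plain: where the atoms stand along the way, what the climb costs, and what comes out of it. For the numbers, unless something else is named, barriers are counted from the complex of the two partners and given in electronic energy, in the gas phase, at B3LYP-D3(BJ)/def2-SVP. Also, by bond order is meant the Wiberg bond order in the IAO basis, by charge the IAO charge.

Look at C6 and C1, and at C9 and C3. 2% into the stretch of the path in which the bonds change, the electronic energy at B3LYP-D3(BJ)/def2-SVP in the gas phase stands at 4.9 kcal/mol above the complex of the two partners; C6-C1 is 2.79 Å long (bond order 0.05), C9-C3 is 2.78 Å long (0.06).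

Where does the transition state lie? The transition state lies at 33% of the stretch of the path in which the bonds change.

How far have the bond changes come there? Judged by how far the bond changes have come at the transition state, 24% on average (under 40% early, over 60% late), the transition state is early; the per cent of the stretch says where it lies on the way, which is another measure.

How high is that saddle point? The calculation finds a barrier that comes to 9.0 kcal/mol in electronic energy above the complex of the two partners at B3LYP-D3(BJ)/def2-SVP in the gas phase. Beside it stands a barrier that comes to 10.1 kcal/mol in electronic energy above the complex of the two partners at ωB97M-V/def2-TZVP//B3LYP-D3(BJ)/def2-SVP in the gas phase. The path has a single stage.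

Now take C6-C1 and C9-C3 again, on the way down from the top. 75% into the stretch of the path in which the bonds change, the electronic energy at B3LYP-D3(BJ)/def2-SVP in the gas phase stands at 22.8 kcal/mol below the complex of the two partners; C6-C1 is 1.98 Å long (bond order 0.72), C9-C3 is 1.66 Å long (0.90). From the point at 75% of that stretch the energy has 37.0 kcal/mol yet to fall to the minimum at the product end of the path. The step comes out with a -59.8 kcal/mol reaction energy in electronic energy between the minima at the two ends of the path at B3LYP-D3(BJ)/def2-SVP in the gas phase.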